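`C[C:8](C)=[S+:1][O-:3].C[C:6]#[CH:2]>>C[C:8]1(C)[S:1][O:3][C:6](C)=[CH:2]1`

`COC[C:8](COC)=[S+:1][O-:3].C[C:6]#[CH:2]>>COC[C:8]1(COC)[S:1][O:3][C:6](C)=[CH:2]1`

Each of the two reactions drawn here, read from left to right, is a 1,3-dipolar cycloaddition of a sulfine (a thiocarbonyl oxide) to an alkyne.

One change separates the two drawings: C8 of the sulfine carries two methyl groups in the methyl member and two methoxymethyl groups in the methoxymethyl member. Each methoxymethyl group is a methylene carbon joined to C8, then an ether oxygen, then a terminal methyl. The changed group therefore sits directly on a reacting atom, with its ether oxygen two bonds away from C8.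

The rest is common to both. In the sulfine, C8 is double-bonded to S1, which bears the positive charge, and S1 is bonded to O3, which bears the negative one. The partner is propyne: C6 carries its methyl group, C2 is the terminal carbon with its hydrogen, and C2-C6 is the triple bond.

Two bonds form, C8-C2 and O3-C6, and no bond breaks as drawn. C8-S1 drops to a single bond, and C2-C6 drops to a double bond.

Each product is a neutral five-membered ring running C8, S1, O3, C6, C2, with one sulfur, one oxygen and three carbons. C8 is now a ring carbon holding its two original groups, and C6 keeps the methyl group of propyne.

A gap is called only where it is larger than 1.0 kcal/mol; all barriers here are electronic energies in the gas phase; each structure is the one optimised at B3LYP-D3(BJ)/def2-SVP, whatever the level of its energy; the two barriers have the same kind of zero: the separated molecules.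

At M06-2X/def2-TZVP the calculation gives 24.1 kcal/mol for the methyl member and 20.1 kcal/mol for the methoxymethyl member: the methoxymethyl member has the lower barrier, by 4.0 kcal/mol.

At ωB97M-V/def2-TZVP one finds a barrier of 23.6 kcal/mol for the methyl member and of 19.7 kcal/mol for the methoxymethyl member; between the two lies a gap of 3.9 kcal/mol, the methoxymethyl member being the lower.

The methyl member's barrier moves by -0.5 kcal/mol from M06-2X/def2-TZVP to ωB97M-V/def2-TZVP, the methoxymethyl member's by -0.4 kcal/mol; the gap, the methoxymethyl member's barrier less the methyl member's, goes from -4.0 kcal/mol to -3.9 kcal/mol: a move of 0.1 kcal/mol.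

Across 585 counted pairs of 474 reactions in this class, a barrier's move has a median size of 0.6 kcal/mol, a gap's move one of 0.2 kcal/mol, and eight of ten gaps move by no more than 0.5 kcal/mol; 272 of the pairs have a gap that is called at M06-2X/def2-TZVP: at ωB97M-V/def2-TZVP the order is kept in 263 of these, turned round in none and too close to call in 9; this pair is among those counted.

With a further pair of the class in view, take the gap at M06-2X/def2-TZVP as the estimate of the gap at ωB97M-V/def2-TZVP, usually to within 0.5 kcal/mol; a single barrier is another matter: its median move, 0.6 kcal/mol, is at least twice the gap's, 0.2 kcal/mol; what is counted is what the change of level does to a pair's gap, not the error of either level.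

Here the gap moves by 0.1 kcal/mol, which is within the allowance of 0.5 kcal/mol; the pair's order holds: the methoxymethyl member has the lower barrier at M06-2X/def2-TZVP and at ωB97M-V/def2-TZVP.

How often such an estimate holds was counted on some computed cases of the class; for further cases it may hold less often.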